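Let us read the two partners off the board, starting with the ring. In `[cH:11]1[cH:10][n:8][n:4][cH:3][n:9]1` the six-membered ring holds three nitrogens. C3 carries one hydrogen and sits between N4 and N9, while C10 carries one hydrogen and sits between N8 and C11. In `O=C(C1CC1)[CH:5]=[CH2:2]` the carbonyl group, with its cyclopropyl group on the far side, sits on C5, and C2 at the other end of the alkene is a bare methylene end. So the two ends of the alkene differ, and the two ring carbons differ as well: C3 has two nitrogen neighbours, C10 has one.

Two new bonds must form, C10-C5 and C3-C2, and they span the ring across C3 and C10. In the drawn product, `O=C(C1CC1)[C@@H:5]1[CH2:2][C@H:3]2[N:9]=[CH:11][C@@H:10]1[N:8]=[N:4]2`, C5-C2 drops to a single bond, N4 and N8 form a double-bonded bridge, and C11 and N9 are joined by a double bond.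

Now we turn to what a forecaster made of these drawings. The forecaster judged this an inverse-demand cycloaddition across C3 and C10. The forecaster reasoned that an electron-poor ring would not pair ideally with an electron-poor alkene, and it expected a sluggish reaction for a cycloaddition. The forecaster expected C3-C2 to lead. It mistook C2 for the more nucleophilic end of the alkene, when an enone's β carbon is in fact the electrophilic end, and it reasoned that C3 would be the most electrophilic carbon of the ring, though that is probably C11. On that reasoning, C10-C5 should lag, with the carbonyl-bearing C5 taken to be electronically less complementary. The forecaster argued that charge separation would be unfavourable, so it expected a single transition state in one stage with no zwitterionic intermediate. The forecaster pictured both new bonds as noticeably shortened at the saddle, and it expected a central transition state.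

We now walk the path from the reactant end to the product end. A word on our yardstick: barriers are counted from the complex of the two partners; unless something else is named they are given in electronic energy, in the gas phase, at B3LYP-D3(BJ)/def2-SVP. Bond orders are Wiberg bond orders in the IAO basis.

We keep our eyes on the two forming bonds, and at 23% of the stretch of the path in which the bonds change the electronic energy at B3LYP-D3(BJ)/def2-SVP in the gas phase is 13.6 kcal/mol above the complex of the two partners, with C10-C5 at 2.49 Å (bond order 0.10), C3-C2 at 2.38 Å (0.13).

Where does the transition state lie on this stretch? The transition state lies at 54% of the stretch of the path in which the bonds change. As for its position, the blind forecast that the transition state would be central holds: judged by how far the bond changes have come, the transition state is central.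

How high is the saddle? The calculation arrives at a barrier of 20.9 kcal/mol in electronic energy above the complex of the two partners at B3LYP-D3(BJ)/def2-SVP in the gas phase. Beside it stands a barrier of 22.7 kcal/mol in electronic energy above the complex of the two partners at ωB97M-V/def2-TZVP//B3LYP-D3(BJ)/def2-SVP in the gas phase. The blind forecast of 22.0 kcal/mol for the barrier in electronic energy above the complex of the two partners at B3LYP-D3(BJ)/def2-SVP in the gas phase came out 1.1 kcal/mol too high, which counts as a hit.

Do the two new bonds change together, or one after the other? C10-C5 reaches half of its change at 62% of the stretch of the path in which the bonds change, and C3-C2 reaches half of its change at 56% of that stretch. The blind forecast that C3-C2 would change before C10-C5 along the path has the numbers leaning in its favour: they put C3-C2 ahead, though not by enough on every measure for a firm call.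

Now we move on toward the product end and look at the same two bonds again. At 77% of the stretch of the path in which the bonds change the electronic energy at B3LYP-D3(BJ)/def2-SVP in the gas phase is 12.6 kcal/mol above the complex of the two partners, with C10-C5 at 1.98 Å (bond order 0.64), C3-C2 at 1.78 Å (0.77).

On the shape of the whole path, the blind forecast that the path would run in one stage holds: the path runs in one stage.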